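`[CuH:4]<-1(<-[C]2N(CCN2c2c(cc(cc2C)C)C)c2c(cc(cc2C)C)C)<-[CH2:2]=[CH:3]1[C@H]1CC(c2c(ccc(c2)F)N1C(=O)OC)=O`

You asked what this step does at copper, and the answer begins with what stays the same on both sides: the ring system with its fluorine, its ketone and its methyl carbamate on nitrogen, the ligand that Cu4 keeps throughout, and the σ bond between C2 and C3. Here is the whole step, with the start on the left and the end on the right: `[CuH:4]<-1(<-[C]2N(CCN2c2c(cc(cc2C)C)C)c2c(cc(cc2C)C)C)<-[CH2:2]=[CH:3]1[C@H]1CC(c2c(ccc(c2)F)N1C(=O)OC)=O>>[Cu:4]([CH2:2][CH2:3][C@H]1CC(c2cc(F)ccc2N1C(OC)=O)=O)<-[C]1N(c2c(cc(C)cc2C)C)CCN1c1c(C)cc(C)cc1C`

The change drawn is an insertion of an alkene into a copper-hydrogen bond that leaves copper on the end carbon. Read the start form now. Cu4 carries H4 and holds the alkene C2-C3 side-on, C2 is the methylene end of that alkene, and C3 bears the ring system at a stereocentre. The ligands of Cu4 at the start include a dimesityl imidazolidinylidene carbene. The carbene carbon is the atom of that ligand bonded to Cu4. In the end form Cu4 carries the same ligand and C2, and C3 is a saturated carbon between C2 and the ring system. Keep your eye on H4, C2, C3 and Cu4 from here on. As drawn, C3-H4 forms, and Cu4-H4 and Cu4-C3 break. The source of the energies and structures is OrbMol v2 (a neural network potential); the potential was trained to reproduce ωB97M-V/def2-TZVPD, and a small network, taught at that level on copper hydride insertions that leave copper on the inner carbon and on like steps at other metals, but on none that leave copper on the end carbon, corrected both geometries and energies.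

Now take the questions the drawing leaves open. Which carbon of the alkene takes H4? The drawing fixed the direction of addition, the calculation did not find it, and the direction with Cu4 on C3 is not part of this account. Does another part of the molecule take part instead? No other reactive group of the molecule was tested. Which spin state does the complex carry? All three points were calculated with paired spins, as a singlet.

Now the shape. Begin with the atoms around H4. In the first minimum Cu4-H4 is 1.55 Å, at the saddle point 1.61 Å, and C3-H4 stands at 1.59 Å in the transition structure. Then turn to the metal and the alkene. In the first minimum Cu4-C3 is 2.03 Å, at the transition state 2.04 Å. C3-C2 is 1.39 Å in the first minimum and 1.45 Å at the saddle. What do the lengths look like in the end form? No bond lengths are quoted for the end, as too few were checked.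

Now the energies. Counting starts at the starting form, with gas-phase electronic energy. The path from the first minimum to the transition state has an 11.3 kcal/mol barrier. One initial conformer underlies the barrier. The second minimum sits 22.4 kcal/mol below the first, and that minimum faces 33.7 kcal/mol for the reverse step. The electronic energies hold no zero-point energy, and a hydrogen moves in this step. This account stops at the second minimum. Only this step of the cycle was calculated.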